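In `C1CC1[N+:7](=[CH2:8])[O-:9].N#CC[N:3]=[CH2:5]>>N#CC[N:3]1[O:9][N:7](C2CC2)[CH2:8][CH2:5]1`, C8-C5 and O9-N3 have to be made, while the double bond C8-N7 drops to a single bond and the double bond C5-N3 drops to a single bond. As drawn, from left to right, this step is a 1,3-dipolar cycloaddition of a nitrone to an imine. This way round is one of two ways in which these two partners could add; calculation alone does not settle which way such partners take in an experiment. The nitrone `[CH2:8]=[N+:7]([O-:9])C1CC1` carries a cyclopropyl group on N7, which bears the formal positive charge, and O9 bears the formal negative charge. C8 is its methylene end, double-bonded to N7 and carrying two hydrogens. The imine `[CH2:5]=[N:3]CC#N` has a methylene end of its own, C5, double-bonded to N3. N3 carries a cyanomethyl group, a methylene that links it to the cyano group. O9 and C8 are the two termini of the nitrone, joined through N7, and they meet N3 and C5, the two atoms of the imine double bond. The product `N#CC[N:3]1[CH2:5][CH2:8][N:7](C2CC2)[O:9]1` is a saturated five-membered ring running N3, O9, N7, C8, C5 and back to N3, with two nitrogens, one oxygen and two methylene carbons. O9 stands between the two nitrogens, with a single bond to each. N7 is neutral in the product, with single bonds to O9, C8 and the cyclopropyl group, and N3 has single bonds to O9, C5 and the cyanomethyl group. Electronic energies in the gas phase are used throughout; a reaction energy is the difference between the separate, relaxed molecules of the two sides; both levels are run on one set of geometries, from B3LYP-D3(BJ)/def2-SVP. This step's reaction energy is -0.6 kcal/mol at B3LYP-D3(BJ)/def2-SVP and -3.2 kcal/mol at ωB97M-V/def2-TZVP, a shift of -2.6 kcal/mol. In this class, with 73 steps counted, the median shift is -2.9 kcal/mol, with eight of ten between -5.4 kcal/mol and -1.5 kcal/mol; not among those counted, this step lies inside that span. With a further step of this class in hand, take 2.9 kcal/mol off its reaction energy at B3LYP-D3(BJ)/def2-SVP to estimate the one at ωB97M-V/def2-TZVP, usually to within 2.5 kcal/mol, as far as that span reaches from the median; the margin is on the shift between the two levels alone, not on how accurate either level is. Worked on this step, -0.6 kcal/mol less 2.9 kcal/mol makes -3.5 kcal/mol, where ωB97M-V/def2-TZVP gives -3.2 kcal/mol; 0.3 kcal/mol apart, inside the margin.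

How often such an estimate holds was counted on some computed cases of the class; for further cases it may hold less often.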